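`COC(=O)c1ccc([C@H:6]2[CH2:2][C:3](OC)=[N:4]2)cc1`

A: Take the four-membered ring as drawn. C6 carries one hydrogen and a benzene ring with an ester group para to it; C2 next door is a methylene; C3 carries a methoxy group and stands double-bonded to N4, which closes the ring back to C6.

B: And the other side of the arrow?

A: The step runs `COC(=O)c1ccc([C@H:6]2[CH2:2][C:3](OC)=[N:4]2)cc1>>COC(=O)c1ccc(/[CH:6]=[N:4]\[C:3](OC)=[CH2:2])cc1`. C2-C6 breaks, so the ring is gone and an open chain remains. C2-C3 rises to a double bond, N4-C6 rises to a double bond, and C3-N4 drops to a single bond. The methoxy group stays on C3 and the benzene ring stays on C6. As drawn, from left to right, this step is a four-electron ring opening of a 1-azetine.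

B: Which level found the structures?

A: The saddle point and the minima on both sides were optimised at B3LYP-D3(BJ)/def2-SVP in the gas phase. Each other level here is a single point on those geometries.

B: Then the questions are open. How high does the saddle point stand above the reactant at the geometry's own level? What do the other two levels give for it? What does the reaction energy come to at each? And how far do the barriers differ from the first one?

A: Take the barrier in turn. Barriers are counted from the reactant at its lowest located minimum; unless something else is named they are given in electronic energy, in the gas phase, at B3LYP-D3(BJ)/def2-SVP. For this ring opening the calculation finds a barrier in electronic energy above the reactant at its lowest located minimum at B3LYP-D3(BJ)/def2-SVP in the gas phase that comes to 36.2 kcal/mol.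

B: And the next level?

A: Its single point gives a barrier in electronic energy above the reactant at its lowest located minimum at B3LYP/def2-SVP//B3LYP-D3(BJ)/def2-SVP in the gas phase that comes to 37.6 kcal/mol.

B: And the third level, which changes functional and basis set alike?

A: That single point comes out with a barrier in electronic energy above the reactant at its lowest located minimum at ωB97X-D/def2-TZVP//B3LYP-D3(BJ)/def2-SVP in the gas phase that comes to 43.0 kcal/mol.

B: Now the two ends of the path. What separates reactant and product?

A: Taking the levels in the same order, the open chain stands at a reaction energy in electronic energy between the separate, relaxed molecules of the two sides at B3LYP-D3(BJ)/def2-SVP in the gas phase that comes to 2.8 kcal/mol. Next comes a reaction energy in electronic energy between the separate, relaxed molecules of the two sides at B3LYP/def2-SVP//B3LYP-D3(BJ)/def2-SVP in the gas phase that comes to 4.2 kcal/mol. Then comes a reaction energy in electronic energy between the separate, relaxed molecules of the two sides at ωB97X-D/def2-TZVP//B3LYP-D3(BJ)/def2-SVP in the gas phase that comes to 9.3 kcal/mol.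

B: Back to the barrier. How far does each single point stand from the geometry's own level?

A: Set against B3LYP-D3(BJ)/def2-SVP, B3LYP/def2-SVP//B3LYP-D3(BJ)/def2-SVP raises the barrier, counted from the reactant at its lowest located minimum, by 1.4 kcal/mol, both in electronic energy in the gas phase.

B: And the third level?

A: Set against B3LYP-D3(BJ)/def2-SVP, ωB97X-D/def2-TZVP//B3LYP-D3(BJ)/def2-SVP raises the barrier, counted from the reactant at its lowest located minimum, by 6.8 kcal/mol, both in electronic energy in the gas phase.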